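`CS(=O)(=O)[N:8]=[N+:4]=[N-:7].O=C1OCC[C:2]1=[CH2:3]`

Five atoms, N8, N4, N7, C2 and C3, form the ring of the reacting atoms at the saddle point of the reaction `CS(=O)(=O)[N:8]=[N+:4]=[N-:7].O=C1OCC[C:2]1=[CH2:3]>>CS(=O)(=O)[N:8]1[N:4]=[N:7][C@:2]2(CCOC2=O)[CH2:3]1`. As drawn, from left to right, this step is a 1,3-dipolar cycloaddition of an azide to an alkene. In the azide `CS(=O)(=O)[N:8]=[N+:4]=[N-:7]`, N8 carries the methylsulfonyl group and is bonded to N4, which is bonded to the terminal N7. In the alkene `[CH2:3]=[C:2]1CCOC1=O`, C3 is a methylene end, doubly bonded to C2, and C2 is a member of a five-membered ring, next to the carbonyl carbon of the ester group. Reading across the drawing, the new bonds are N8-C3, from the substituted azide nitrogen to the methylene end, and N7-C2, from the terminal nitrogen to the ring carbon. On the way to the product `CS(=O)(=O)[N:8]1[CH2:3][C@@:2]2(CCOC2=O)[N:7]=[N:4]1`, C3-C2 drops to a single bond and N8-N4 drops to a single bond. How high is the saddle point above the two molecules, and what energy separates the two sides? And how far do these numbers differ from one level of theory to another? The saddle point and the minima on both sides were optimised at B3LYP-D3(BJ)/def2-SVP, and each further level is a single point on those structures. Unless something else is named, an energy here is an electronic energy at B3LYP-D3(BJ)/def2-SVP in the gas phase and a barrier is counted from the separated molecules. The calculation finds an 8.6 kcal/mol barrier above the separated molecules, in electronic energy at B3LYP-D3(BJ)/def2-SVP in the gas phase. Between the two sides it places a reaction energy of -27.0 kcal/mol between the separate, relaxed molecules of the two sides, in electronic energy at B3LYP-D3(BJ)/def2-SVP in the gas phase. The next level is M06-2X/6-31G(d). This single point yields a 13.0 kcal/mol barrier above the separated molecules, in electronic energy at M06-2X/6-31G(d)//B3LYP-D3(BJ)/def2-SVP in the gas phase. In electronic energy in the gas phase, the change from B3LYP-D3(BJ)/def2-SVP to M06-2X/6-31G(d)//B3LYP-D3(BJ)/def2-SVP raises the barrier, counted from the separated molecules, by 4.4 kcal/mol. For the two sides, the same single point yields a reaction energy of -33.0 kcal/mol between the separate, relaxed molecules of the two sides, in electronic energy at M06-2X/6-31G(d)//B3LYP-D3(BJ)/def2-SVP in the gas phase. A further single point on the same structures uses ωB97M-V/def2-TZVP. It returns a 16.4 kcal/mol barrier above the separated molecules, in electronic energy at ωB97M-V/def2-TZVP//B3LYP-D3(BJ)/def2-SVP in the gas phase. For the two sides, it returns a reaction energy of -29.0 kcal/mol between the separate, relaxed molecules of the two sides, in electronic energy at ωB97M-V/def2-TZVP//B3LYP-D3(BJ)/def2-SVP in the gas phase. In electronic energy in the gas phase, the change from B3LYP-D3(BJ)/def2-SVP to ωB97M-V/def2-TZVP//B3LYP-D3(BJ)/def2-SVP raises the barrier, counted from the separated molecules, by 7.8 kcal/mol.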